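Look at what sits on the reacting atoms, because you can read it straight off the drawing: `CC/[CH:3]=[CH:6]\[CH:1]=[CH2:7].CN(C)C(=O)[C:2]#[CH:5]>>CC[C@H:3]1[CH:6]=[CH:1][CH2:7][C:2](C(=O)N(C)C)=[CH:5]1`. C3 carries an ethyl group, while its neighbour C6 carries only hydrogen. C7 is a methylene end. At C6-C3 the ethyl group and the rest of the chain stand on the same side, so you have a Z double bond. On the other partner, C2 bears the dimethylamide group and C5 bears one hydrogen.

What must happen? C7-C2 and C3-C5 form, and the product has a ring of six atoms. You can also see that C1-C6 rises to a double bond, while C7-C1 and C6-C3 drop to a single bond and C2-C5 drops from a triple to a double bond. As drawn, from left to right, this step is a Diels-Alder reaction with an alkyne as the dienophile. Turning an acyl group about its bond to the alkyne carbon can give more than one saddle point, and only one of them is given here, so its barrier is not shown to be the lowest; a check of eight reactions of amide, aldehyde, trifluoromethyl ketone and diester alkynes (b3lyp-d3bj with def2-svp, up to five starts each) found two to four, the two lowest about the same in height on six, close on two.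

What could you say from the structures alone? Let me give you a blind forecast. The forecaster reasoned that the Z double bond would turn the ethyl group inward toward the incoming alkyne and make the approach costlier. The forecaster thought the amide would activate the triple bond less strongly than an ester or an aldehyde would. The linear triple bond should also have to bend. The forecaster argued that joining C2 to C7 and C5 to C3 would keep the two groups apart and should help. It concluded that the barrier would be raised on balance. For the reaction energy, the forecaster reasoned that trading pi bonds for two sigma bonds should release much energy. It also thought that closing the ring would relieve part of the cost of the Z ethyl group.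

So how high is the barrier? The setting, unless another is named: electronic energy, ωB97M-V/def2-TZVP//B3LYP-D3(BJ)/def2-SVP, the gas phase, with a barrier measured from the separated molecules. The calculation arrives at a barrier that comes to 23.7 kcal/mol above the separated molecules, in electronic energy at ωB97M-V/def2-TZVP//B3LYP-D3(BJ)/def2-SVP in the gas phase. The blind forecast of 24.0 kcal/mol for the barrier in electronic energy above the separated molecules at ωB97M-V/def2-TZVP//B3LYP-D3(BJ)/def2-SVP in the gas phase came out 0.3 kcal/mol too high, which counts as a hit.

Now, what do other levels make of the same structures? With the saddle point and the minima on both sides kept as optimised at B3LYP-D3(BJ)/def2-SVP, the barrier in electronic energy above the separated molecules in the gas phase comes to 17.3 kcal/mol at B3LYP-D3(BJ)/def2-SVP, 22.3 kcal/mol at M06-2X/6-311+G(d,p), 20.9 kcal/mol at M06-2X/6-31G(d) and 23.7 kcal/mol at ωB97M-V/def2-TZVP. How far do they sit from the level that made the geometries? With B3LYP-D3(BJ)/def2-SVP as the reference, M06-2X/6-311+G(d,p)//B3LYP-D3(BJ)/def2-SVP gives a barrier, counted from the separated molecules, that is 5.0 kcal/mol higher, in electronic energy in the gas phase. In the same comparison, with B3LYP-D3(BJ)/def2-SVP as the reference, M06-2X/6-31G(d)//B3LYP-D3(BJ)/def2-SVP gives a barrier, counted from the separated molecules, that is 3.6 kcal/mol higher, in electronic energy in the gas phase.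

And what happens when you add a continuum solvent? Going from the gas phase to a conductor-like polarizable continuum model of acetonitrile at B3LYP-D3(BJ)/def2-SVP, in electronic energy, raises the barrier, counted from the separated molecules, by 1.3 kcal/mol. Next to that stands a second model of the same solvent: going from the gas phase to the SMD (solvation model based on density) continuum model of acetonitrile at B3LYP-D3(BJ)/def2-SVP, in electronic energy, raises the barrier, counted from the separated molecules, by 1.1 kcal/mol. For the other solvent, going from the gas phase to a conductor-like polarizable continuum model of toluene at B3LYP-D3(BJ)/def2-SVP, in electronic energy, moves the barrier, counted from the separated molecules, by 0.8 kcal/mol: the two values count as about the same. Its second model tells you this: going from the gas phase to the SMD (solvation model based on density) continuum model of toluene at B3LYP-D3(BJ)/def2-SVP, in electronic energy, moves the barrier, counted from the separated molecules, by 0.8 kcal/mol: the two values count as about the same.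

Where does the step lead you? The path ends with a -60.7 kcal/mol reaction energy between the minima at the two ends of the path, in electronic energy at ωB97M-V/def2-TZVP//B3LYP-D3(BJ)/def2-SVP in the gas phase. The geometry's own level gives a -60.1 kcal/mol reaction energy between the minima at the two ends of the path, in electronic energy at B3LYP-D3(BJ)/def2-SVP in the gas phase. The calculation also has a -65.1 kcal/mol reaction energy between the separate, relaxed molecules of the two sides, in electronic energy at ωB97M-V/def2-TZVP//B3LYP-D3(BJ)/def2-SVP in the gas phase. The blind forecast of -52.0 kcal/mol for the reaction energy in electronic energy between the separate, relaxed molecules of the two sides at ωB97M-V/def2-TZVP//B3LYP-D3(BJ)/def2-SVP in the gas phase came out 13.1 kcal/mol too high.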